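The forecaster pictured a six-membered ring on first seeing the two molecules. I start there too, and I check it against the drawing. The molecules are `[NH2:5][CH:9]=O` and `[O:3]=[C:8]1CC1`. To name them: partner A is `[NH2:5][CH:9]=O`, which bears N5, H5, H9 and C9, and partner B is `[O:3]=[C:8]1CC1`, which bears O3 and C8. Four bonds are at stake. C9-H9 breaks and C8-H9 forms. N5-H5 breaks and O3-H5 forms. I count the atoms around: C9, H9, C8, O3, H5, N5. Six, so the ring is there in the drawing. The products are `OC1CC1` and `N=C=O`.

Now the forecaster's line of thought. The forecaster reasoned that the three-membered ketone should take up a hydrogen at its carbonyl carbon eagerly, since that carbon would relax on becoming tetrahedral. It reasoned that this would pull the barrier down. The forecaster thought the amide would be reluctant to give up the hydrogen on its formyl carbon, because the nitrogen lone pair was thought to stabilise that carbon. It reasoned that the nitrogen-bound hydrogen should go across easily. Weighing an eager taker against a reluctant giver, the forecaster expected a barrier between the two kinds of case. For the geometry, the forecaster expected the carbon-bound hydrogen to sit roughly midway between its two carbons. It expected the other hydrogen to be somewhat closer to its oxygen. The forecaster held that the two transfers would be coupled, and that neither partner would dominate. The saddle point should then lie in the middle of the path.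

I commit to that picture and turn to the calculation. What does the path look like? I find that the path runs in one stage. The saddle point has a single imaginary frequency of 1269i cm-1. I go to the geometry next. The calculation gives lengths of 1.27 Å for C8-H9 and 1.29 Å for O3-H5 and 1.41 Å for C9-H9 and 1.19 Å for N5-H5 at the transition state. It puts H5 closer to N5 than to O3, so the guess that this hydrogen would be closer to its oxygen does not hold. For a reference on the breaking side, it gives C9-H9 measuring 1.12 Å at the reactant end of the path and N5-H5 measuring 1.02 Å.

How far has each bond gone? A convention is needed here: the bond orders are of Wiberg's kind, in the IAO basis and the charges are IAO charges, at B3LYP-D3(BJ)/def2-SVP. On the carbon side, C8-H9 has made 57% of its change in bond order at the transition state, and C9-H9 has made 58% of its change in bond order. On the other side, O3-H5 has made 38% of its change in bond order, and N5-H5 has made 39% of its change in bond order. Comparing the two new bonds, C8-H9 is further along than O3-H5 at the transition state. Over the whole ring, on average the four forming and breaking bonds stand at 48% of their change in bond order at the transition state. I also ask where the charge goes. The calculation says that partner A has given up 0.29 e of charge at the transition state.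

Now the height. One more convention: barriers are counted from the complex of the two partners; unless something else is named they are given in electronic energy, in the gas phase, at ωB97M-V/def2-TZVP//B3LYP-D3(BJ)/def2-SVP. The calculation gives a barrier of 40.9 kcal/mol in electronic energy above the complex of the two partners at ωB97M-V/def2-TZVP//B3LYP-D3(BJ)/def2-SVP in the gas phase. Across the step it gives a reaction energy of -9.5 kcal/mol in electronic energy between the minima at the two ends of the path at ωB97M-V/def2-TZVP//B3LYP-D3(BJ)/def2-SVP in the gas phase.

I go through the guesses one by one. On the place of the saddle point: the blind forecast that the transition state would be central holds: this is a central transition state. On the new bond at carbon: the blind forecast of 1.40 Å for C8-H9 at the transition state came out 0.13 Å too long, which counts as a hit. On the new bond at oxygen: the forecast of 1.25 Å for O3-H5 came out 0.04 Å too short, which counts as a hit. On the height: the blind forecast of 35.0 kcal/mol for the barrier in electronic energy above the complex of the two partners at ωB97M-V/def2-TZVP//B3LYP-D3(BJ)/def2-SVP in the gas phase came out 5.9 kcal/mol too low.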